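Are the new bonds of this step equally long at the saddle point? The reaction as drawn is `[C@H]1(C#N)N([C@@H]([C:9]#[CH:5])CC1)C(=O)CNC1(CCN(c2ccc(cn2)C#N)CC1)C.c1(ccc(cc1)[N:8]=[N+:1]=[N-:7])OC>>N#C[C@H]1N(C(=O)CNC2(CCN(c3ccc(C#N)cn3)CC2)C)[C@H](CC1)[c:9]1[n:7][n:1][n:8]([cH:5]1)-c1ccc(cc1)OC`. The reaction is a cycloaddition of an azide to a terminal alkyne that gives the 1,4-triazole.

On the alkyne side, C5 carries a hydrogen and C9 carries a carbon of a saturated five-membered ring. That ring contains an amide nitrogen, and its other carbon next to this nitrogen bears a cyano group. The acyl chain on the ring nitrogen runs through a secondary amine to a piperidine ring, whose nitrogen holds a cyanopyridine ring. On the azide side, N8 is bonded to the anisyl ring, N1 is the central nitrogen and N7 is the terminal one. Reading across the arrow, C5-N8 forms and C9-N7 forms. The product holds a new five-membered ring, and the hydrogen stays on C5. Coordinates and energies were produced by OrbMol v2, which is a neural network potential. The potential was trained to match ωB97M-V with def2-TZVPD. A small network trained on similar steps at the potential's target DFT level corrected geometries and energies alike.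

The two alkyne carbons differ: one bears a hydrogen, the other a ring carbon. The two outer azide nitrogens differ as well: one bears the anisyl ring, the other bears no substituent. Does this difference appear in the lengths at the saddle point? C5-N8 at the transition state, 2.13 Å, and C9-N7, 2.14 Å, are about the same. For comparison, the calculation places C5-N8 at 1.35 Å in the path's last minimum and C9-N7 at 1.36 Å at the product end of the path.

Lengths say nothing directly about the multiple bonds of the reactants, C5-C9 in the alkyne and N1-N7 in the azide. Throughout, GFN2-xTB provided both the charges and the Wiberg bond orders. What bond orders does the transition state carry, for the new bonds and for these two? For the new bonds, the computation gives a bond order of 0.25 for C5-N8 at the saddle point and a bond order of 0.26 for C9-N7. For the other two, the optimised structure has a bond order of 2.58 for C5-C9 and a bond order of 2.06 for N1-N7.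

Two questions remain: how large is the barrier, and where does the step finish in energy? Throughout, barriers are counted from the complex of both partners, as gas-phase electronic energy. The computed climb comes out as a barrier of 23.0 kcal/mol. On the product side stands a -69.1 kcal/mol reaction energy between the two end minima. A single arrangement and conformer of the partners was followed, and a lower one may exist.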